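`COc1ccc([C@:8]2(C)[CH:9]=[CH:5][O:4]2)cc1`

C8 of the reactant carries a para-methoxyphenyl group and a methyl group, and its remaining two bonds run to the ring oxygen O4 and to the alkene carbon C9. C9 bears one hydrogen and is double-bonded to C5, which also bears one hydrogen and closes the ring through a single bond to O4. The molecule therefore has one four-membered ring, made of three carbons and one oxygen, next to the six-membered ring of the aryl group. C8 holds four different substituents and is a stereocentre as drawn. The reaction as drawn is `COc1ccc([C@:8]2(C)[CH:9]=[CH:5][O:4]2)cc1>>COc1ccc(/[C:8](C)=[CH:9]/[CH:5]=[O:4])cc1`. Set side by side, the two structures have the same atoms and every hydrogen stays on its carbon, so this is an isomerisation. The methoxy group, the methyl group and the aryl ring keep their bonds on both sides of the arrow. One connection between atoms disappears, O4-C8, and no new connection forms, so the ring opens. In the product, C8 is an alkene carbon that carries the aryl and methyl groups and is double-bonded to C9, and C9 is joined by a single bond to C5. C8 has three neighbours in the product and is no stereocentre there. O4 is the oxygen of an aldehyde, with C5 as the aldehyde carbon. The electron bookkeeping involves two pairs: the pair of O4-C8 and the pi pair of C5-C9 reappear as the pi pairs of C9-C8 and O4-C5. How high is the saddle point between these two structures? Energies are electronic, at B3LYP-D3(BJ)/def2-SVP; the barrier is counted from the minimum at the reactant end of the path; each number in a solvent rests on single points at the gas-phase geometries and is set against the gas phase; 0.5 kcal/mol or less counts as about the same. The calculation gives this ring opening a barrier of 16.8 kcal/mol in the gas phase. In the conductor-like model acetonitrile lowers the barrier by 3.0 kcal/mol and toluene lowers it by 1.6 kcal/mol. In SMD acetonitrile lowers the barrier by 2.6 kcal/mol and toluene lowers it by 1.5 kcal/mol. Which of the two continuum models is used, the conductor-like one or SMD, moves the barrier by no more than 0.5 kcal/mol for either solvent. Charges are IAO charges. The labelled atoms are the ring atoms C8, C9, C5 and O4 as drawn: O4-C8 breaks, O4-C5 rises to a double bond, C9-C8 rises to a double bond and C5-C9 drops to a single bond. At the transition state the labelled atoms bear 0.23 e more charge, signs aside, than at the reactant end of the path. Take 100 steps computed alike whose labelled atoms bear over 0.10 e more charge, signs aside, at the transition state: acetonitrile in the conductor-like model lowers the barrier in 64 of them, leaves it about the same in 20 and raises it in 16; this step is among the 64 with the lower barrier; in SMD acetonitrile lowers this step's barrier.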